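Student: Which bonds change in `c1sc(nc1)-c1ccc(Oc2ccc(cc2)NC(N(c2c(sc[c:8]2)OC(C)=O)C[CH:7]=[CH2:6])=O)cc1>>[c:8]12csc(c2N(C[CH:7][CH2:6]1)C(Nc1ccc(Oc2ccc(cc2)-c2sccn2)cc1)=O)OC(C)=O`?

Tutor: One bond has to form, C6-C8, and the drawing shows no bond breaking. C6-C7 is the double bond of the allyl group in the reactant, and in the product it turns into a single bond. Now look at the groups around these atoms. C8 is the radical carbon of the five-membered sulfur ring, and it carries no hydrogen. Its neighbour in that ring bears a nitrogen, and the allyl group is attached to this nitrogen, with C6 as the terminal methylene and C7 as the inner carbon. The same nitrogen also bears a carbonyl group, which links through a second nitrogen to an aryl ether chain. On the other side of the nitrogen-bearing ring carbon sits an acetoxy group. In the product, the radical centre is C7. Read left to right, the step is a six-membered ring closure by an aryl radical on an allyl group.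

What is open? How close do C6 and C8 come at the transition state, and what does C6-C7 look like there? The allyl group in the reactant shows C6-C7 measuring 1.32 Å at the start of the path. The transition state has C6-C8 of length 2.34 Å in the transition structure beside C6-C7 at 1.34 Å at the transition state. The product has C6-C8 at 1.50 Å at the end of the path and a C6-C7 distance of 1.49 Å at the product end.

Now the energies. Both energies and geometries are those of a neural network potential, OrbMol v2. For everything here, the measure is gas-phase electronic energy, from the starting minimum. What is the barrier? The calculation shows a barrier of 3.6 kcal/mol. And where does the step come out? The same calculation arrives at a -40.7 kcal/mol reaction energy from one end of the path to the other. One starting conformer underlies the barrier. The potential was trained to match ωB97M-V with def2-TZVPD.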